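The forecaster thought of a reluctant diene on first seeing the structures, `Br[c:5]1[cH:9][cH:8]o[cH:7]1.FC[CH:3]=[O:6]>>FC[C@H:3]1[C@@H:8]2O[C@@H:7]([C:5](Br)=[CH:9]2)[O:6]1`. The step drawn here, read from left to right, is a hetero-Diels-Alder reaction of a diene with a heterodienophile. Here partner A is `Br[c:5]1[cH:9][cH:8]o[cH:7]1`, which bears C5, C7, C8 and C9, and partner B is `[O:6]=[CH:3]CF`, which bears C3 and O6. C5 carries the bromine, C7 and C8 are the ring carbons bonded to the ring oxygen, and C9 links C8 to C5. Two bonds form, C8-C3 and C7-O6. In the drawn product, C9-C5 rises to a double bond, C8-C9 and C5-C7 drop to single bonds, and C3-O6 drops to a single bond.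

The forecaster reasoned that partner A would pay for giving up the stabilization of its ring. It judged the carbonyl group of partner B a weak reaction partner in the absence of a catalyst. The fluoromethyl group was thought to help somewhat by lowering the empty orbital of the carbonyl group, and the bromine on C5 was thought to make partner A slightly less nucleophilic. The forecaster expected a demanding step on balance. For the geometry, it reasoned that C3 should be the electrophilic centre and C8 the nucleophilic terminus. It expected C8-C3 to be the tighter contact at the transition state. It expected C7-O6 to be distinctly longer, since O6 should be a poor nucleophile and C7 should be flanked by the bromine-bearing C5. The forecaster concluded that a central transition state should result from a reaction about thermoneutral or uphill, with both bonds still stretched.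

The calculation locates a saddle point with a single imaginary frequency of 519i cm-1, and the path has a single stage. The optimised structure has C8-C3 measuring 1.88 Å at the transition state, and the forecast of 2.05 Å for C8-C3 was 0.17 Å too long. At the other terminus the saddle point shows C7-O6 measuring 2.00 Å, and the forecast of 2.30 Å for C7-O6 was 0.30 Å too long. The ring closure ends with C8-C3 measuring 1.57 Å at the product end of the path and C7-O6 measuring 1.44 Å.

Energies come next. Unless something else is named, barriers are counted from the separated molecules and given in electronic energy, in the gas phase, at ωB97M-V/def2-TZVP//B3LYP-D3(BJ)/def2-SVP. The step as a whole comes to a -2.6 kcal/mol reaction energy between the separate, relaxed molecules of the two sides, in electronic energy at ωB97M-V/def2-TZVP//B3LYP-D3(BJ)/def2-SVP in the gas phase. For the climb itself, one set of structures, the saddle point and the minima on both sides as optimised at B3LYP-D3(BJ)/def2-SVP, gives a barrier in electronic energy above the separated molecules in the gas phase of 19.0 kcal/mol at B3LYP-D3(BJ)/def2-SVP, 24.0 kcal/mol at B3LYP/6-31G(d), 17.5 kcal/mol at B3LYP-D3(BJ)/6-31G(d), 24.0 kcal/mol at ωB97X-D/def2-TZVP and 21.2 kcal/mol at ωB97M-V/def2-TZVP. The blind forecast of 33.0 kcal/mol for the barrier in electronic energy above the separated molecules at ωB97M-V/def2-TZVP//B3LYP-D3(BJ)/def2-SVP in the gas phase was 11.8 kcal/mol too high.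

Reaching the saddle-point shape has its price: the electronic distortion energy of partner A at B3LYP-D3(BJ)/def2-SVP in the gas phase, 28.1 kcal/mol, is larger than that of partner B, 18.7 kcal/mol. Set against this is an electronic interaction energy of -27.9 kcal/mol between the two distorted partners at the transition state at B3LYP-D3(BJ)/def2-SVP in the gas phase. Of the two frontier-orbital pairings, the gap from the HOMO of partner A to the LUMO of partner B at B3LYP-D3(BJ)/def2-SVP, 5.2 eV, is smaller than the gap from the HOMO of partner B to the LUMO of partner A at B3LYP-D3(BJ)/def2-SVP, 7.3 eV.

Bond orders are the last question. By bond order is meant the Wiberg bond order in the IAO basis, by charge the IAO charge, at B3LYP-D3(BJ)/def2-SVP. The saddle point carries a C8-C3 bond order of 0.58 at the transition state beside a C7-O6 bond order of 0.37. Within the ring of partner A stand a C9-C5 bond order of 1.57, a C8-C9 bond order of 1.20 and a C5-C7 bond order of 1.22. Partner B shows a C3-O6 bond order of 1.35. On the scale from reactant to product, C8-C3 has covered 61% of the way to its product bond order, and C7-O6 has covered 40% of the way to its product bond order. For the pair, the two forming bonds have made 51% of their change in bond order on average, with a synchronicity of 0.80 at the transition state. The blind forecast that the transition state would be central holds: the transition state is central.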